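The question asks how high the barrier is for `Cc1n[nH]cc1-c1cc2nc([C@@H]3CCC(C)(C)[N@+:2]3([CH2:3][CH:7]=[CH2:6])[O-:1])[nH]c(=O)c2s1>>[C@@H]1(c2[nH]c(c3sc(cc3n2)-c2c[nH]nc2C)=O)CCC(C)(C)[N:2]1[O:1][CH2:6][CH:7]=[CH2:3]` and how long the forming and breaking bonds are at the transition state.

The forecaster pictured O1, N2, C3, C7 and C6 in one cyclic array at the transition state. This is a [2,3]-sigmatropic shift of an N-allyl amine oxide. As drawn, N2 of the reactant bears a formal positive charge and O1 a formal negative charge; in the product both formal charges are gone. The C3-N2 bond breaks and a new C6-O1 bond forms. C6-C7 turns into a single bond, and C7-C3 turns into a double bond.

The forecaster reasoned that a weak contact from the hydrogen of the neighbouring lactam ring to the oxide oxygen would stabilise the reactant. The forecaster expected that contact to weaken at the transition state, and it reasoned that the barrier would go up with that loss. The forecaster judged that the heavily substituted nitrogen would give a little of this back. For the geometry, the forecaster thought that the carbon-nitrogen bond to the quaternary centre would be weak and would stretch readily. The forecaster expected the forming carbon-oxygen bond to be similarly long and slightly the longer of the two, and it reasoned that the cyclic array would keep both distances close to each other.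

A neural network potential named OrbMol v2 produced both energies and geometries. Gas-phase electronic energy is meant, measured from the minimum at the start of the path.

For this step the calculation yields a barrier that comes to 27.1 kcal/mol. The blind guess of 21.0 kcal/mol for the barrier was 6.1 kcal/mol too low. The step also carries a reaction energy that comes to -5.7 kcal/mol from the first minimum to the last. The path was traced from a single initial conformer.

Next come the bonds themselves. The Wiberg bond orders are those of GFN2-xTB. The saddle point shows C6-O1 with a bond order of 0.47 at the transition state and C3-N2 with a bond order of 0.34. In the allyl unit it shows C7-C3 with a bond order of 1.51 and C6-C7 with a bond order of 1.39.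

Turning to lengths, the reactant contains C3-N2 at 1.51 Å at the start of the path, whereas the saddle point contains C3-N2 at 2.02 Å in the transition structure. The forecast of 2.00 Å for C3-N2 was 0.02 Å too short. For the new bond, the product shows a C6-O1 separation of 1.43 Å at the product end; the saddle point shows C6-O1 at 1.91 Å at the transition state. The forecast of 2.05 Å for C6-O1 came out 0.14 Å too long. The guess that the forming bond would be the longer of the two at the transition state did not hold. The potential mimics ωB97M-V in def2-TZVPD. The energy of the saddle point was lowered by three tenths of a kcal/mol, to match DFT on steps of this kind. A hydrogen bond that is not drawn joins a hydrogen on nitrogen to O1 at the start.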